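The reactant `C[N:2]1C[C:1](O)=[C:9](O)[C:8]1=[O:3]` is a five-membered lactam ring: a methylated nitrogen, a methylene group, two ring carbons joined by a double bond and each bearing a hydroxyl group, and the carbonyl carbon. The product `C[N:2]1C[C@@:1]1(O)[C:9](O)=[C:8]=[O:3]` holds a three-membered ring of nitrogen and two carbons, with a hydroxyketene chain attached to it. In this step N2-C1 forms and N2-C8 breaks.

In the order reactant end of the path, transition state, product end, the bonds that change have these Wiberg orders (IAO basis, at B3LYP-D3(BJ)/def2-SVP): N2-C1 0.04, 0.56, 0.94; N2-C8 1.17, 0.64, 0.01; C9-C1 1.61, 1.04, 0.97; C8-C9 1.01, 1.36, 1.61; C8-O3 1.64, 1.76, 2.06.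

N2-C1 is the new bond that closes the three-membered ring, and N2-C8 is the amide bond of the lactam; in the calculation, at the transition state the bonds that form or break have gone through about the same share of their change in bond order: 46% to 58%.

In e, and once more in the order reactant end of the path, transition state, product end, the labelled atoms bear these IAO charges, at B3LYP-D3(BJ)/def2-SVP: C1 0.16, 0.32, 0.28; C9 0.06, -0.13, -0.03; C8 0.38, 0.35, 0.40; N2 -0.18, -0.18, -0.29; O3 -0.51, -0.43, -0.26.

C9 is the hydroxyl-bearing ring carbon next to the carbonyl group, and in the product it is the hydroxyl-bearing carbon of the hydroxyketene chain, joined to C8 by a double bond; among the labelled atoms C9 has become more negative by 0.19 e on the way to the transition state, more than any other. C1 is the other hydroxyl-bearing carbon of the ring double bond, placed beside the methylene group, and in the product it is the ring carbon that carries both the hydroxyl group and the ketene chain; the largest shift toward positive charge among the labelled atoms on the way to the transition state is C1's: 0.16 e. Signs left aside, there is more charge on the labelled atoms at the transition state than at the reactant end of the path or at the product end. The Wiberg orders of an atom's own changing bonds, summed at the reactant end of the path, then at the transition state, then at the product end: C9 (C9-C1 and C8-C9): 2.62, 2.40, 2.58, with its lowest value at the transition state; C1 (N2-C1 and C9-C1): 1.65, 1.60, 1.91, with a value at the transition state that is neither its lowest nor its highest by as much as 0.10.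

For the passage from the lactam ring to the three-membered ring with its ketene chain, the calculation gives a 79.8 kcal/mol barrier in electronic energy above the minimum at the reactant end of the path at ωB97M-V/def2-TZVP//B3LYP-D3(BJ)/def2-SVP in the gas phase.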